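`Clc1ccc([CH:2]=[N+:3]=[N-:7])cc1.COC(=O)OC[C:9]#[CH:8]`

C2-C9 and N7-C8 are the bonds that have to be made, and neither exists on the left of `Clc1ccc([CH:2]=[N+:3]=[N-:7])cc1.COC(=O)OC[C:9]#[CH:8]>>COC(=O)OC[C:9]1=[CH:8][N:7]=[N:3][C@@H:2]1c1ccc(Cl)cc1`. Take nothing on trust and read the left side atom by atom. C2 is a carbon with one hydrogen; it carries the chlorinated benzene ring and is double-bonded to N3, and N3 is double-bonded to the terminal N7. C8 is the terminal carbon of the triple bond and holds one hydrogen. C9, its partner, carries the methylene group that leads to the methyl carbonate. Now the right side, read just as strictly. C2 and C9 are joined, N7 and C8 are joined, and the chain C2, N3, N7, C8, C9 has closed into a ring of five atoms. As for breaking, no atom parts from any other atom: C2-N3 drops to a single bond, and C9-C8 stands as a double bond where the left side has a triple bond. N7-N3 is drawn double on both sides. C2 and C8 each keep their hydrogen.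

The step drawn here, read from left to right, is a 1,3-dipolar cycloaddition of a diazo compound to an alkyne.

A drawing is silent on energies and bond orders, and the calculation has to speak for them. Bond orders are Wiberg bond orders in the IAO basis and charges are IAO charges. What follows is electronic energy at B3LYP-D3(BJ)/def2-SVP in the gas phase, with each barrier counted from the complex of the two partners, wherever nothing else is named.

How far apart do C2 and C9 stand, and N7 and C8, partway up the climb? 26% into the stretch of the path in which the bonds change, the electronic energy at B3LYP-D3(BJ)/def2-SVP in the gas phase stands at 18.4 kcal/mol above the complex of the two partners; C2-C9 is 2.35 Å long (bond order 0.22), N7-C8 is 2.31 Å long (0.21).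

Where, then, does the transition state lie? The transition state comes at 33% of the stretch of the path in which the bonds change.

And how high does it stand? The calculation finds an 18.9 kcal/mol barrier at B3LYP-D3(BJ)/def2-SVP in the gas phase, in electronic energy, above the complex of the two partners. Beside it stands a 21.6 kcal/mol barrier at ωB97M-V/def2-TZVP//B3LYP-D3(BJ)/def2-SVP in the gas phase, in electronic energy, above the complex of the two partners.

How far have the two forming bonds come at the transition state? Early or late is judged here by the bond orders: on average the two forming bonds have come 27% of their way at the transition state (early under 40%, late over 60%), which makes it early; the place on the way, in per cent of the stretch, is a second measure. The path runs in one stage.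

And what of C2-C9 and N7-C8 themselves, near the close of the stretch? 98% into the stretch of the path in which the bonds change, the electronic energy at B3LYP-D3(BJ)/def2-SVP in the gas phase stands at 36.9 kcal/mol below the complex of the two partners; C2-C9 is 1.56 Å long (bond order 0.96), N7-C8 is 1.55 Å long (1.01). At 98% of that stretch the path is not yet at its end: the energy there lies 7.7 kcal/mol above the minimum at the product end of the path. The calculation puts the step at a -44.6 kcal/mol reaction energy at B3LYP-D3(BJ)/def2-SVP in the gas phase, in electronic energy, between the minima at the two ends of the path.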